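Start with what sits on the reacting atoms. In `COC(=O)[C:1](C#N)=[N+:4]=[N-:7]` the carbon C1 carries a methyl ester group and a cyano group, and it is joined to N4, which in turn holds the terminal nitrogen N7. As drawn, N4 has the positive formal charge and N7 the negative one. In `CO[CH:8]=[CH2:6]` the carbon C8 bears a methoxy group, while C6 is a plain methylene end. To reach `COC(=O)[C@:1]1(C#N)[N:4]=[N:7][C@H:8](OC)[CH2:6]1`, C1-C6 forms and N7-C8 forms, and C1-N4 and C6-C8 each drop to a single bond. The product is a five-membered ring in which the ester and the cyano group remain on C1 and the methoxy group remains on C8, next to N7.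

How high is the climb to the saddle point, and what does that figure depend on? A convention comes ahead of any figure: what follows is electronic energy at ωB97M-V/def2-TZVP on geometries from B3LYP-D3(BJ)/def2-SVP in the gas phase wherever nothing else is named, with each barrier counted from the separated molecules. For this cycloaddition the calculation finds a 25.0 kcal/mol barrier in electronic energy above the separated molecules at ωB97M-V/def2-TZVP//B3LYP-D3(BJ)/def2-SVP in the gas phase.

That is the bare electronic figure, and other kinds of energy stand beside it. Zero-point energy is the vibrational energy that a molecule keeps even in its lowest state, so it belongs to every structure on the path. With it included, the result is a 25.6 kcal/mol barrier in electronic energy with zero-point energy above the separated molecules at ωB97M-V/def2-TZVP//B3LYP-D3(BJ)/def2-SVP in the gas phase. The thermal terms then lead to a 25.2 kcal/mol barrier in enthalpy above the separated molecules at ωB97M-V/def2-TZVP//B3LYP-D3(BJ)/def2-SVP in the gas phase. What does the step to free energy do? Here going from electronic energy to free energy (harmonic, 1 atm) at B3LYP-D3(BJ)/def2-SVP in the gas phase raises the barrier, counted from the separated molecules, by 12.7 kcal/mol. The figure itself comes out as a 37.7 kcal/mol barrier in free energy (harmonic, 1 atm) above the separated molecules at ωB97M-V/def2-TZVP//B3LYP-D3(BJ)/def2-SVP in the gas phase. Treating the low modes differently, one obtains a 38.7 kcal/mol barrier in free energy (low modes after Grimme, 1 atm) above the separated molecules at ωB97M-V/def2-TZVP//B3LYP-D3(BJ)/def2-SVP in the gas phase.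

Next, the same geometries with other methods. Side by side, on the geometries optimised at B3LYP-D3(BJ)/def2-SVP, the saddle point's and those of the minima on both sides, the barrier in electronic energy above the separated molecules in the gas phase comes to 19.0 kcal/mol at B3LYP-D3(BJ)/def2-SVP, 24.4 kcal/mol at M06-2X/6-311+G(d,p), 22.5 kcal/mol at M06-2X/6-31G(d), 21.6 kcal/mol at PBE0-D3(BJ)/def2-TZVP and 25.0 kcal/mol at ωB97M-V/def2-TZVP. Counted against the method of the geometry, in electronic energy in the gas phase, the change from B3LYP-D3(BJ)/def2-SVP to PBE0-D3(BJ)/def2-TZVP//B3LYP-D3(BJ)/def2-SVP raises the barrier, counted from the separated molecules, by 2.7 kcal/mol. For the two further methods, in electronic energy in the gas phase, the change from B3LYP-D3(BJ)/def2-SVP to M06-2X/6-31G(d)//B3LYP-D3(BJ)/def2-SVP raises the barrier, counted from the separated molecules, by 3.5 kcal/mol, and in electronic energy in the gas phase, the change from B3LYP-D3(BJ)/def2-SVP to M06-2X/6-311+G(d,p)//B3LYP-D3(BJ)/def2-SVP raises the barrier, counted from the separated molecules, by 5.4 kcal/mol.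

Which figure goes with the other standard state? With the harmonic treatment it is a 35.8 kcal/mol barrier in free energy (harmonic, 1 M) above the separated molecules at ωB97M-V/def2-TZVP//B3LYP-D3(BJ)/def2-SVP in the gas phase. With the low modes treated the other way, the same saddle point stands for a 36.8 kcal/mol barrier in free energy (low modes after Grimme, 1 M) above the separated molecules at ωB97M-V/def2-TZVP//B3LYP-D3(BJ)/def2-SVP in the gas phase.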